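The bonds we have to make stand in `C/[N+:4]([CH2-:1])=[CH:3]\[C:7](C)=O.N#CC[C:8]#[CH:5]>>C[N:4]1[CH2:1][CH:5]=[C:8](CC#N)[C@H:3]1[C:7](C)=O`: C3-C8 forms and C1-C5 forms. The drawing shows no bond broken outright. The triple bond C8-C5 drops to a double bond, the double bond C3-N4 drops to a single bond, and the product `CC(=O)[C@@H]1C(CC#N)=CCN1C` holds a five-membered ring.

Let us keep one reactant fixed: `[CH2-:1]/[N+:4](C)=[CH:3]/[C:7](C)=O` is common to both reactions. The other reactant changes. In the cyanomethyl member it is `[CH:5]#[C:8]CC#N`, with the cyanomethyl group on C8, and in the 4-pyridyl member it is `[CH:5]#[C:8]c1ccncc1`, with the 4-pyridyl ring on C8. The one change we have made sits directly on an atom that gains a bond, the carbon that C3 has to reach. C5, at the other end of the triple bond, carries a hydrogen in both.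

What does this group do to the barrier? At the transition state, does it touch the bond to its own carbon, the bond at the other end of the triple bond, or both? And where does the step end in each case?

Let us agree on how we count: unless something else is named, barriers are counted from the separated molecules and given in electronic energy, in the gas phase, at ωB97M-V/def2-TZVP//B3LYP-D3(BJ)/def2-SVP. Now the effect of the change: from the cyanomethyl member to the 4-pyridyl member the barrier in electronic energy above the separated molecules at ωB97M-V/def2-TZVP//B3LYP-D3(BJ)/def2-SVP in the gas phase goes down by 1.3 kcal/mol, from 2.6 kcal/mol to 1.3 kcal/mol. Beside that pair the calculation holds a second pair: the barrier in electronic energy above the separated molecules at B3LYP-D3(BJ)/def2-SVP in the gas phase for the cyanomethyl member, -0.7 kcal/mol, is higher than that for the 4-pyridyl member, -3.4 kcal/mol. We leave both on the board and turn to the structures of the two saddle points.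

For the bonds we need one more convention: bond orders are Wiberg bond orders in the IAO basis, at B3LYP-D3(BJ)/def2-SVP. We take C3-C8 to begin with, the bond on the carbon that carries the group. How long is it at each saddle point? C3-C8 at the transition state of the 4-pyridyl member, 2.75 Å, is longer than that bond at the transition state of the cyanomethyl member, 2.55 Å. How far has it come in bond order? The share of its change in bond order that C3-C8 has made at the transition state of the cyanomethyl member, 20%, is larger than that at the transition state of the 4-pyridyl member, 12%.

Now we walk round to the other new bond, C1-C5, at the neighbour of C8, and we ask the same two questions. How long is it beside C3-C8 in each member? C1-C5 at the transition state of the cyanomethyl member, 2.28 Å, is shorter than C3-C8, 2.55 Å, and C1-C5 at the transition state of the 4-pyridyl member, 2.25 Å, is shorter than C3-C8, 2.75 Å. How far has it come? The share of its change in bond order that C1-C5 has made at the transition state of the cyanomethyl member, 28%, and that at the transition state of the 4-pyridyl member, 27%, are about the same.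

Let us put the two new bonds side by side in the 4-pyridyl member. Which of them is further along? At the transition state of the 4-pyridyl member, C3-C8 is less advanced than C1-C5. And where do the two saddle points lie on the path? The transition state is early in both members.

Next we go to the end of the step, the closed ring. There, the reaction energy in electronic energy between the separate, relaxed molecules of the two sides at ωB97M-V/def2-TZVP//B3LYP-D3(BJ)/def2-SVP in the gas phase for the 4-pyridyl member, -76.5 kcal/mol, is higher than that for the cyanomethyl member, -79.7 kcal/mol.

Now, how does the barrier go with the C3-C8 distance at the transition state?

In this pair the lower barrier in electronic energy above the separated molecules at ωB97M-V/def2-TZVP//B3LYP-D3(BJ)/def2-SVP in the gas phase goes with the longer C3-C8 distance at the transition state.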